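`CO[C:11]1=[CH:10][C@@H:2]2[C:8](=O)[O:7][C@H:9]1[C:1](SC)=[C:4]2C`

Which molecules stand on the two sides of this step, and which bonds change between them? The methyl group on C4 stands next to C2, the methylthio group on C1 and the methoxy group on C11 stand next to C9, and C2 and C9 each carry one hydrogen, as the reaction shows: `CO[C:11]1=[CH:10][C@@H:2]2[C:8](=O)[O:7][C@H:9]1[C:1](SC)=[C:4]2C>>CO[c:11]1[cH:10][cH:2][c:4](C)[c:1](SC)[cH:9]1.O=[C:8]=[O:7]`.

The step drawn here, read from left to right, is a retro-Diels-Alder loss of carbon dioxide from the bicyclic adduct of a 2-pyrone and an alkyne.

The reactant has C2 and C9 as its bridgeheads, and three bridges of two atoms join them: C10 and C11, linked by a double bond; C4 and C1, linked by a double bond; and the lactone link of C8 and O7, in which C8 also carries a carbonyl oxygen. Two bonds break, C2-C8 and C9-O7, and no bond forms between atoms that were apart. C8 and O7 leave as carbon dioxide, and O7-C8 rises to a double bond. The other product is a benzene ring built from the six carbons C11, C10, C2, C4, C1 and C9, with ring hydrogens on C2, C9 and C10. In that ring, C2-C10, C2-C4, C11-C9 and C9-C1 gain double-bond character.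

The two levels differ in how the energy is computed, not in the structures: the geometries are those of B3LYP-D3(BJ)/def2-SVP; each reaction energy is taken between the separate, relaxed molecules of the two sides; the energies are electronic, in the gas phase. The reaction energy of this step is -48.2 kcal/mol at B3LYP/def2-SVP, -42.7 kcal/mol at B3LYP-D3(BJ)/def2-SVP; the shift is +5.5 kcal/mol. Among the 367 steps counted for this class, the median shift is +5.7 kcal/mol and eight of ten fall between +5.4 kcal/mol and +6.4 kcal/mol; among those counted, this step lies inside that span. On a further step of the class, the estimate of the reaction energy at B3LYP-D3(BJ)/def2-SVP is the value at B3LYP/def2-SVP plus 5.7 kcal/mol, usually to within 0.7 kcal/mol (how far that span reaches from its median); the margin is on the shift between the two levels alone, not on how accurate either level is. This step by the rule: -48.2 kcal/mol plus 5.7 kcal/mol comes to -42.5 kcal/mol; the value computed at B3LYP-D3(BJ)/def2-SVP is -42.7 kcal/mol; the two values lie 0.2 kcal/mol apart, inside the margin.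

How often such an estimate holds was counted on some computed cases of the class; for further cases it may hold less often.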